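The phenyl member is `c1ccc([C:5]#[N+:3][CH2-:8])cc1.C[C:7]#[C:2]c1ccoc1>>C[C:7]1=[C:2](c2ccoc2)[C:5](c2ccccc2)=[N:3][CH2:8]1`, and the 4-fluorophenyl member is `Fc1ccc([C:5]#[N+:3][CH2-:8])cc1.C[C:7]#[C:2]c1ccoc1>>C[C:7]1=[C:2](c2ccoc2)[C:5](c2ccc(F)cc2)=[N:3][CH2:8]1`. As drawn, from left to right, either reaction is a 1,3-dipolar cycloaddition of a nitrile ylide to an alkyne.

The phenyl member and the 4-fluorophenyl member use the same alkyne and the same three-atom ylide chain. The alkyne carries a methyl group on C7 and, on C2, a furan ring joined through a ring carbon that is not next to the oxygen. The ylide chain runs from C5, triple-bonded to N3, which carries the positive charge, to C8, a methylene end that is singly bonded to N3 and carries the negative charge. In both members two new bonds form: C5-C2 and C8-C7. No bond breaks as drawn. C2-C7, a triple bond in the alkyne, is drawn as a double bond in the product, and the triple bond between the ylide's carbon and nitrogen is also drawn as a double bond there.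

The one group that is changed stands on C5. In the phenyl member it is an unsubstituted phenyl ring. In the 4-fluorophenyl member the same ring carries a fluorine on the ring carbon opposite the one bonded to C5. C5 is an atom with a new bond in the product. The ring stands directly on that reacting atom, and the fluorine stands further off, across the ring.

Each product is a five-membered ring of four carbons and one nitrogen. The ring holds a carbon-carbon double bond, a carbon-nitrogen double bond and a methylene group, and its carbons carry the methyl group, the furan ring and the phenyl or 4-fluorophenyl ring.

Every barrier below is computed at B3LYP-D3(BJ)/def2-SVP in the gas phase; both members' barriers are counted from the separated molecules; one set of geometries, from B3LYP-D3(BJ)/def2-SVP, serves both kinds of energy, and the harmonic frequencies come from there too; a gap is called only where it is larger than 1.0 kcal/mol; a free energy here means 298.15 K and an ideal gas at 1 atm for every molecule; two freely moving molecules have become one body at the saddle point, which trades translation and rotation for vibration, and the free energy counts this trade where the electronic energy does not. In electronic energy the barrier is 7.1 kcal/mol for the phenyl member and 7.2 kcal/mol for the 4-fluorophenyl member; the gap, 0.1 kcal/mol, is too close to call. The phenyl member comes to a barrier of 20.9 kcal/mol in free energy, the 4-fluorophenyl member to one of 22.1 kcal/mol, a gap of 1.2 kcal/mol with the phenyl member as the lower. From electronic energy to free energy the phenyl member's barrier moves by +13.8 kcal/mol and the 4-fluorophenyl member's by +14.9 kcal/mol: the gap (the 4-fluorophenyl member's barrier less the phenyl member's) goes from +0.1 kcal/mol to +1.2 kcal/mol and so moves by 1.1 kcal/mol. With 136 pairs of 153 reactions of this class counted, the median size of a barrier's move is 12.6 kcal/mol, that of a gap's move 0.5 kcal/mol; 1.1 kcal/mol or less is the move of eight gaps in ten; 99 of the pairs have a gap that is called in electronic energy: in free energy the order is kept in 86 of these, turned round in 1 and too close to call in 12; this pair is one of those counted. As for a further pair of this class, the gap in free energy is usually found within 1.1 kcal/mol of the gap in electronic energy; against a gap's 0.5 kcal/mol, a barrier's own median move is 12.6 kcal/mol: twice as much or more; none of these numbers says how accurate the harmonic treatment is. Worked on this pair: a move of 1.1 kcal/mol, within the allowance of 1.1 kcal/mol; and an order that cannot be called in electronic energy is called in free energy: the lower barrier is the phenyl member's.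

How often such an estimate holds was counted on some computed cases of the class; for further cases it may hold less often.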